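`N#CC[C@@H:9]([CH:5]=[CH2:4])[O:8][C:3]#[N:1]`

On the stereocentre C9 of the allylic cyanate `[CH2:4]=[CH:5][C@H:9](CC#N)[O:8][C:3]#[N:1]` sit a hydrogen, a cyanomethyl group, the vinyl group of C5 and C4, and the oxygen O8, which bears the cyano carbon C3. The reaction as drawn is `N#CC[C@@H:9]([CH:5]=[CH2:4])[O:8][C:3]#[N:1]>>N#CC/[CH:9]=[CH:5]/[CH2:4][N:1]=[C:3]=[O:8]`. The step drawn here, read from left to right, is a [3,3]-sigmatropic rearrangement of an allylic cyanate or thiocyanate to an isocyanate or isothiocyanate. C5 bears one hydrogen, and C4, the methylene end of the vinyl group, bears two. O8 carries no hydrogen and links C9 to C3, and C3 is triply bonded to N1. The cyanomethyl group on C9 holds a methylene carbon and a cyano group of its own; none of its atoms carries a label, and none of its bonds changes. Six atoms take part: N1, C3, O8, C9, C5 and C4, a chain in the reactant with N1 at one end and C4 at the other. At the saddle point these reacting atoms form a ring of six atoms. One bond forms and one breaks: N1-C4 forms between the two ends of the chain, and O8-C9 breaks in the middle of it. Four bonds change order in the same step. C3-O8 rises to a double bond, and N1-C3, a triple bond as drawn, drops to a double bond. C9-C5 rises to a double bond, and C5-C4 drops to a single bond. The product `N#CC/[CH:9]=[CH:5]/[CH2:4][N:1]=[C:3]=[O:8]` is an open-chain isocyanate. In it O8 is a terminal oxygen on C3, and N1 bears the methylene carbon C4. C9 is no longer a stereocentre: it bears one hydrogen and the cyanomethyl group, and its new double bond to C5 is drawn trans. Counted from the reactant at its lowest located minimum: electronic energies, gas phase, geometries from B3LYP-D3(BJ)/def2-SVP throughout. -2.3 kcal/mol: by so much this step's barrier moves from M06-2X/def2-TZVP, 20.9 kcal/mol, to ωB97M-V/def2-TZVP, 18.6 kcal/mol. Eight of ten of the 165 steps of its class computed alike show a move between -2.8 kcal/mol and -1.1 kcal/mol, with a median of -2.2 kcal/mol: this step lies inside that span. Add the class's median to a barrier at M06-2X/def2-TZVP: in eight of ten or more of these steps the sum lay within 1.1 kcal/mol of the barrier at ωB97M-V/def2-TZVP; on a next step of the class allow for as much. On this step itself 20.9 kcal/mol with the median added gives 18.7 kcal/mol, 0.1 kcal/mol from the 18.6 kcal/mol at ωB97M-V/def2-TZVP: within that allowance; with nothing added the two barriers lie 2.3 kcal/mol apart; this step is one of the 165 steps counted.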